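Note to self on a fork: one alkyne, one small sulfur compound, two ways of adding one to the other. Both paths start from the same pair, `CC(C)(c1cc(F)cc(F)c1)[C:8]#[CH:9]` and `C[S:3][OH:6]`. Read the alkyne carefully. C8 carries the quaternary carbon with its two methyl groups and the difluorophenyl ring, and C9 is the terminal carbon, with a hydrogen of its own. In the sulfur compound, S3 bears a methyl group and O6, and O6 bears H6.

What differs is the placement across the triple bond. One path puts sulfur on the terminal carbon and H6 on the substituted one: `CC(C)(c1cc(F)cc(F)c1)[C:8]#[CH:9].C[S:3][OH:6]>>CC(C)(c1cc(F)cc(F)c1)/[CH:8]=[CH:9]/[S@@:3](C)=[O:6]`. Here C9-S3 and C8-H6 form. The other path swaps the two: `CC(C)(c1cc(F)cc(F)c1)[C:8]#[CH:9].C[S:3][OH:6]>>CC(C)(c1cc(F)cc(F)c1)[C:8](=[CH2:9])[S@:3](C)=[O:6]`. Here C8-S3 and C9-H6 form. Both paths break O6-H6, and in both the C8-C9 triple bond becomes a double bond and the S3-O6 single bond becomes a double bond. Each path makes two bonds and breaks one in the same step, and each ends in a vinyl sulfoxide.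

Open questions to carry along. What do the two saddle points look like? How high is each barrier from the shared starting pair? Which of the two barriers is the smaller? And what, at the saddle points, tells the two paths apart?

Start with geometry, taking sulfur on C9. At the saddle point the calculation has lengths of 1.46 Å for C8-H6 and 2.35 Å for C9-S3 and 1.15 Å for O6-H6 at the transition state of the sulfur at less substituted carbon path. Now the same three bonds with the atoms swapped, sulfur on C8. This optimised structure has lengths of 1.46 Å for C9-H6 and 2.37 Å for C8-S3 and 1.15 Å for O6-H6 at the transition state of the sulfur at more substituted carbon path. Keep these two lines side by side when coming back to this note.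

Now the energies, and the convention for them. The setting, unless another is named: electronic energy, ωB97M-V/def2-TZVP//B3LYP-D3(BJ)/def2-SVP, the gas phase, with a barrier measured from the separated molecules. Both paths count from the same separated pair, and both barriers can be read from one sentence. From the sulfur at more substituted carbon path to the sulfur at less substituted carbon path the barrier in electronic energy above the separated molecules at ωB97M-V/def2-TZVP//B3LYP-D3(BJ)/def2-SVP in the gas phase goes up by 4.4 kcal/mol, from 10.3 kcal/mol to 14.7 kcal/mol. That gives the verdict for the two computed routes. The sulfur at more substituted carbon path is favoured over the sulfur at less substituted carbon path, of the paths computed.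

Next question: where along its own path does each saddle point stand? The transition state of the sulfur at less substituted carbon path is early, and the transition state of the sulfur at more substituted carbon path is central. Then the products, each set against the starting pair. The reaction energy in electronic energy between the separate, relaxed molecules of the two sides at ωB97M-V/def2-TZVP//B3LYP-D3(BJ)/def2-SVP in the gas phase on the sulfur at more substituted carbon path, -30.3 kcal/mol, and that on the sulfur at less substituted carbon path, -31.1 kcal/mol, are about the same.

Before going on to bonds and atoms, a definition to keep straight. The bond orders are of Wiberg's kind, in the IAO basis and the charges are IAO charges, at B3LYP-D3(BJ)/def2-SVP.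

Now the moving hydrogen. How far has the break of O6-H6 come, set against the new bond from carbon to H6? For sulfur on C9, O6-H6 and C8-H6 are about equally far along at the transition state of the sulfur at less substituted carbon path. For sulfur on C8, at the transition state of the sulfur at more substituted carbon path, O6-H6 and C9-H6 are about equally far along. The oxygen end of the move needs only one line. The two paths are about the same in the O6-H6 distance, the charge on O6 and the charge on H6, all at the transition state.

The atoms worth the words are the two alkyne carbons and sulfur. Go through them in one fixed sequence: the carbon taking H6, then the carbon taking S3, then S3 itself. With sulfur going to C9, the calculation places -0.18 e on C8 at the transition state of the sulfur at less substituted carbon path, -0.23 e on C9 and 0.64 e on S3. With sulfur going to C8, the same sequence reads -0.37 e on C9 at the transition state of the sulfur at more substituted carbon path, -0.03 e on C8 and 0.62 e on S3.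

One more look at the pair of barriers, this time from the method behind the geometries: the barrier in electronic energy above the separated molecules at B3LYP-D3(BJ)/def2-SVP in the gas phase on the sulfur at more substituted carbon path, 4.0 kcal/mol, is lower than that on the sulfur at less substituted carbon path, 8.8 kcal/mol.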